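Let us start with what stands on the board: `Fc1c(F)c(F)c([N:4]=[N+:7]=[N-:2])c(F)c1F.C[C:8]#[C:1]c1ccoc1>>C[c:8]1[n:4](-c2c(F)c(F)c(F)c(F)c2F)[n:7][n:2][c:1]1-c1ccoc1`. We begin with the groups on the reacting atoms. N4 carries the aryl ring, C8 carries a methyl group and C1 carries the furan ring, while N2 is the terminal nitrogen of the azide and bears no group. C8-C1 is drawn as the triple bond of the alkyne `C[C:8]#[C:1]c1ccoc1`. Two bonds form, N4-C8 and N2-C1, so a ring of five atoms closes.

The second member on the board is `N#Cc1ccc([N:4]=[N+:7]=[N-:2])cc1.C[C:8]#[C:1]c1ccoc1>>C[c:8]1[n:4](-c2ccc(C#N)cc2)[n:7][n:2][c:1]1-c1ccoc1`. The alkyne stays the same, and the one change is the aryl group on N4, an atom that gains a bond. In the 4-cyanophenyl member, the cyano group sits on the ring carbon opposite the one bonded to N4. In the pentafluorophenyl member, five fluorines occupy all the remaining ring carbons, two of them next to the ring carbon bonded to N4.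

The forecaster reasoned that the filled orbital of the alkyne would pair with the empty orbital of the azide. It reasoned that anything lowering that empty orbital should bring the barrier down. The forecaster expected the cyano group to act through conjugation from the para position. It reasoned that some of this conjugation would be lost on bending of the azide. In the forecaster's view the pentafluorophenyl group would withdraw through the ring bonds from all five positions, and it should lower the empty orbital more effectively. The forecaster pictured that ring as twisted out of the azide plane. It expected that azide to give up less on the way to the transition state. The forecaster expected the pentafluorophenyl member to have the lower barrier, and it guessed the size of the gap.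

Now the barriers: what follows is electronic energy at ωB97M-V/def2-TZVP on geometries from B3LYP-D3(BJ)/def2-SVP in the gas phase, with each barrier counted from the separated molecules, wherever nothing else is named. The blind forecast that the pentafluorophenyl member would have the lower barrier holds: the barrier in electronic energy above the separated molecules at ωB97M-V/def2-TZVP//B3LYP-D3(BJ)/def2-SVP in the gas phase for the 4-cyanophenyl member, 21.3 kcal/mol, is higher than that for the pentafluorophenyl member, 19.2 kcal/mol. Set side by side, the barrier in electronic energy above the separated molecules at ωB97M-V/def2-TZVP//B3LYP-D3(BJ)/def2-SVP in the gas phase of the pentafluorophenyl member lies 2.1 kcal/mol below that of the 4-cyanophenyl member. As for the size of that gap, the blind forecast of 1.5 kcal/mol for the gap by which the pentafluorophenyl member would lie below the other, both barriers taken in electronic energy above the separated molecules at ωB97M-V/def2-TZVP//B3LYP-D3(BJ)/def2-SVP in the gas phase, came out 0.6 kcal/mol too small, which counts as a hit.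

We turn to the saddle points. A ring of five atoms, N4, N7, N2, C1 and C8, is the shape at the transition state in each member. N4-C8 ends on the atom that bears the changed group. We ask how far that bond has come, then how far N2-C1 has come, and then what charge sits on N4, N2, C8 and C1. By bond order is meant the Wiberg bond order in the IAO basis, by charge the IAO charge, at B3LYP-D3(BJ)/def2-SVP. On position along the path, the transition state is early in both members. Bond by bond and atom by atom, the two members are about the same in the share of its change in bond order that N4-C8 has made, the share of its change in bond order that N2-C1 has made, the charge on N4, the charge on N2, the charge on C8 and the charge on C1, all at the transition state.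

Now we go to the end of the step, the products `Cc1c(-c2ccoc2)nnn1-c1c(F)c(F)c(F)c(F)c1F` and `Cc1c(-c2ccoc2)nnn1-c1ccc(C#N)cc1`. Computed from end to end, the reaction energy in electronic energy between the separate, relaxed molecules of the two sides at ωB97M-V/def2-TZVP//B3LYP-D3(BJ)/def2-SVP in the gas phase for the pentafluorophenyl member, -70.7 kcal/mol, is lower than that for the 4-cyanophenyl member, -69.4 kcal/mol. Finally the calculation sets the two barriers side by side again: the barrier in electronic energy above the separated molecules at B3LYP-D3(BJ)/def2-SVP in the gas phase for the pentafluorophenyl member, 13.4 kcal/mol, is lower than that for the 4-cyanophenyl member, 15.3 kcal/mol.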